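Which groups sit on or next to the reacting atoms of `C[C:3](=[O:2])[C:5](c1ccccn1)=[C:7]=[O:8].C[C:10]#[CH:1]>>C[c:3]1[o:2][c:10](C)[cH:1][c:7](=[O:8])[c:5]1-c1ccccn1`? The step drawn here, read from left to right, is a [4+2] cycloaddition of an alpha-oxoketene with an alkyne to a 4H-pyran-4-one.

On the oxoketene, C3 carries a methyl group and a double bond to O2, and a single bond joins it to C5. C5 carries a pyridine ring, attached through the ring carbon next to the nitrogen, and a double bond to C7. C7 is the ketene carbon: it carries O8 by a double bond, and nothing else sits on it beyond C5. The atoms O2, C3, C5 and C7 make an open chain of four atoms, with O2 and C7 at its two ends.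

What does the alkyne bring to those two ends? Propyne has the triple bond C10-C1. C10 carries a methyl group and C1 a hydrogen atom.

Which atoms join? Two bonds form, O2-C10 and C7-C1, so the ketone oxygen O2 joins the methyl-bearing alkyne carbon and the ketene carbon C7 joins the alkyne carbon with the hydrogen.

What becomes of the bonds already present? No bond breaks. C3-C5 rises to a double bond. O2-C3 drops to a single bond. C5-C7 drops to a single bond. The triple bond C10-C1 becomes a double bond. None of the bonds of the pyridine ring or the methyl groups changes.

What is new in the product? It has a six-membered ring of five carbons and one oxygen, closed by the two new bonds. O2 is the ring oxygen, flanked by C3 and C10, each with its methyl group. C5 bears the pyridine ring, C7 the carbonyl oxygen O8, and C1 its hydrogen.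

On geometries from B3LYP-D3(BJ)/def2-SVP throughout: electronic energies in the gas phase, with barriers from the separated molecules. This step's barrier reads 17.3 kcal/mol at B3LYP-D3(BJ)/def2-SVP and 23.3 kcal/mol at ωB97M-V/def2-TZVP, a move by +6.0 kcal/mol. Its class, 127 steps computed alike, has a median of +7.4 kcal/mol for that change, with eight of ten from +6.1 kcal/mol to +8.2 kcal/mol: this step lies under the lower end of that span. Add the class's median to a barrier at B3LYP-D3(BJ)/def2-SVP: in eight of ten or more of these steps the sum lay within 1.3 kcal/mol of the barrier at ωB97M-V/def2-TZVP; on a next step of the class allow for as much. For this step the sum did not come within the allowance: 24.7 kcal/mol, 1.4 kcal/mol from its barrier at ωB97M-V/def2-TZVP; with nothing added the two barriers lie 6.0 kcal/mol apart; this step is one of the 127 steps counted.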